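Student: Which bonds change when this sulfoxide comes apart into two molecules, and what can be said of the energy of the step?

Tutor: Start with the drawing: `C[S@:3]([CH2:1][CH3:2])=[O:5]>>[CH2:2]=[CH2:1].C[S:3][OH:5]`. The step drawn here, read from left to right, is a sulfoxide syn elimination. On the left stands one molecule, ethyl methyl sulfoxide. Its sulfur, S3, carries O5 by a double bond, and it also bears a methyl group and an ethyl group. The ethyl group is attached to S3 through its methylene carbon, C1. Its end carbon, C2, is a methyl carbon with three hydrogens, and H2 is one of them. O5 has no hydrogen as drawn. On the right stand two molecules. One is ethene, `[CH2:2]=[CH2:1]`, built from C1 and C2. The other is methanesulfenic acid, `C[S:3][OH:5]`, in which S3 and O5 are joined by a single bond. H2-O5 is the new bond on the product side. H2-C2 is gone, and C1-S3 is gone as well. C2-C1 rises to a double bond.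

Energies, geometries and harmonic frequencies alike come from B3LYP-D3(BJ)/def2-SVP, gas phase; the class is one in which one molecule becomes two; the two reaction energies told here are taken between the separate, relaxed molecules of the two sides, as the product side's energy less the reactant side's. This step has an electronic reaction energy of 14.3 kcal/mol; with zero-point energy it stands at 11.2 kcal/mol: a correction of -3.1 kcal/mol. The correction is a change in zero-point energy, the energy that every vibration keeps even at absolute zero: two molecules made from one have fewer vibrations together than the one had. Across all classes, over 8,144 computed steps in which one molecule becomes two (none larger than 24 non-hydrogen atoms), the corrections have their median at -3.8 kcal/mol; -5.0 kcal/mol to -2.4 kcal/mol holds four in five; without a class to go by, the estimate is the electronic reaction energy less 3.8 kcal/mol, give or take 1.4 kcal/mol. -2.9 kcal/mol is the median correction of 93 counted steps of this one class; four in five of them lie from -3.2 kcal/mol to -2.5 kcal/mol; the step told here stands inside that range. The finer rule puts the reaction energy with zero-point energy of a further step of the class at its electronic reaction energy less 2.9 kcal/mol, margin 0.4 kcal/mol (how far that range reaches from its median); the two margins come from how far the corrections scatter; the error of the level itself is in neither. This step by the coarser rule: 10.5 kcal/mol, against 11.2 kcal/mol from the calculation, a gap of 0.7 kcal/mol, inside that rule's margin of 1.4 kcal/mol. The class's rule, worked likewise: 14.3 kcal/mol less 2.9 kcal/mol gives 11.4 kcal/mol, 0.2 kcal/mol from the computed 11.2 kcal/mol, inside the class's margin of 0.4 kcal/mol; on this step the class's rule is the closer of the two.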